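`[CH:3]#[N+:1][O-:4].O=C1CCC[CH:2]=[C:8]1Cl>>O=C1CCC[C@@H:2]2[O:4][N:1]=[CH:3][C@:8]12Cl`

`[CH:3]#[N+:1][O-:4].C[C:8]1=[CH:2]CCCC1=O>>C[C@:8]12C(=O)CCC[C@H:2]1[O:4][N:1]=[CH:3]2`

One class holds both reactions shown: taken from left to right as drawn, either one is a 1,3-dipolar cycloaddition of a nitrile oxide to an alkene.

Same in both: the left-hand side holds the nitrile oxide `[CH:3]#[N+:1][O-:4]`, with its chain C3, N1, O4, and a six-membered ring ketone whose ring double bond is C8-C2. C8 is the alkene carbon bonded to the ketone carbon; C2 carries a hydrogen. The right-hand side is one molecule in each reaction. Two new bonds: C3-C8 forms and O4-C2 forms. That closes a five-membered ring of C2, O4, N1, C3 and C8, fused to the six-membered ring along C8-C2. No pair of atoms bonded on the left comes apart on the right. C8-C2 drops to a single bond. C3-N1 is drawn triple on the left and double on the right. N1 and O4 carry formal charges on the left and none on the right. The one changed group: the chloro member has a chlorine atom on C8, the methyl member a methyl group. On the left, that group sits directly on an atom whose bonds change, next to C2. On the right, it is on C8, now bonded to C3, C2, the ketone carbon and the group.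

What is compared throughout is the electronic reaction energy in the gas phase; structures are not part of the comparison: reactants and products are those optimised at B3LYP-D3(BJ)/def2-SVP for both levels; either member's reaction energy is a difference between the separate, relaxed molecules of the two sides: right-hand side less left-hand side; which member has the lower, that is the more negative, reaction energy is said only for differences above 1.0 kcal/mol.

The chloro member has a reaction energy of -39.3 kcal/mol at M06-2X/def2-TZVP, the methyl member one of -40.4 kcal/mol, so that the methyl member lies 1.1 kcal/mol lower.

For the reaction energy at ωB97M-V/def2-TZVP the calculation returns -43.3 kcal/mol for the chloro member and -43.8 kcal/mol for the methyl member: a difference of 0.5 kcal/mol, too close to call.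

The difference, the methyl member's reaction energy less the chloro member's, is itself a reaction energy: that of a formal exchange, the methyl member's reaction run forwards and the chloro member's run backwards.

From M06-2X/def2-TZVP to ωB97M-V/def2-TZVP, -4.0 kcal/mol is the shift of the chloro member's reaction energy and -3.4 kcal/mol that of the methyl member's; with its sign, the difference is -1.1 kcal/mol before and -0.5 kcal/mol after the change, 0.6 kcal/mol apart.

Within the class (865 counted pairs from 961 reactions), this change of level shifts a reaction energy by 4.3 kcal/mol and the difference within a pair by 0.3 kcal/mol, median sizes; in eight pairs out of ten the difference changes by at most 0.7 kcal/mol; of 595 pairs with a lower member at M06-2X/def2-TZVP, that member is still the lower at ωB97M-V/def2-TZVP in 561, the other one in none, and the call is too close in 34; this pair was itself counted.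

If the pair is a new one of this class, carry the difference at M06-2X/def2-TZVP over unchanged; eight times out of ten the difference at ωB97M-V/def2-TZVP lies within 0.7 kcal/mol of that; the lower member stays the lower in 561 of 595 pairs that can be ranked; one reaction energy alone shifts by 4.3 kcal/mol in the median, at least double the 0.3 kcal/mol of a difference; whether either level is right in itself, these counts do not say.

In this pair the difference changes by 0.6 kcal/mol, within the rule's 0.7 kcal/mol; at M06-2X/def2-TZVP the lower reaction energy belongs to the methyl member; at ωB97M-V/def2-TZVP the call is too close.

How often such an estimate holds was counted on some computed cases of the class; for further cases it may hold less often.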